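`Fc1cc(F)cc([C:6]#[CH:4])c1.C[B:8](Cl)[Cl:5]`

Notes to self on this step. To make: C6-B8 and C4-Cl5. To break: B8-Cl5. The reaction as drawn is `Fc1cc(F)cc([C:6]#[CH:4])c1.C[B:8](Cl)[Cl:5]>>C[B:8](Cl)/[C:6](c1cc(F)cc(F)c1)=[CH:4]\[Cl:5]`. As drawn, from left to right, this step is a haloboration of an alkyne, boron and the halogen adding to one side over four centres.

Reading the left side: C6 and C4 are the two alkyne carbons. C6 carries the aryl ring and C4 is the terminal carbon with its hydrogen. The aryl ring is a six-membered carbon ring with two fluorines on it. The boron compound is `C[B:8](Cl)[Cl:5]`. B8 carries a methyl group and two chlorines, and Cl5 is one of those two. Reading the right side, `C[B:8](Cl)/[C:6](c1cc(F)cc(F)c1)=[CH:4]\[Cl:5]` has B8 on C6, with the methyl group and the other chlorine still on boron. Cl5 now sits on C4, and C4 keeps its hydrogen. C6 keeps the aryl ring. C6-C4 is drawn triple on the left and double on the right. So two bonds form, one breaks, and four atoms carry the whole change: C6, C4, B8 and Cl5. No bond to the fluorines, the methyl group or the second chlorine changes as drawn.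

Before any energy, the ground rules for these notes. Energies are given in electronic energy at B3LYP-D3(BJ)/def2-SVP in the gas phase and a barrier is counted from the complex of the two partners, unless something else is named. Also, the bond orders are of Wiberg's kind, in the IAO basis and the charges are IAO charges.

Now along the path, with eyes on C6, B8, C4 and Cl5. Once 2% of the stretch of the path in which the bonds change lies behind, the electronic energy at B3LYP-D3(BJ)/def2-SVP in the gas phase has come to 11.4 kcal/mol above the complex of the two partners; C6-B8 measures 2.51 Å (bond order 0.09), C4-Cl5 measures 2.87 Å (0.01), B8-Cl5 measures 1.79 Å (1.11).

Where does the transition state lie? 42% of the stretch of the path in which the bonds change lies before the transition state. And how do C6-B8, C4-Cl5 and B8-Cl5 stand at that point? Once 42% of the stretch of the path in which the bonds change lies behind, the electronic energy at B3LYP-D3(BJ)/def2-SVP in the gas phase has come to 23.9 kcal/mol above the complex of the two partners; C6-B8 measures 1.74 Å (bond order 0.59), C4-Cl5 measures 2.42 Å (0.25), B8-Cl5 measures 1.96 Å (0.78). In the calculation, the climb comes out as a barrier of 23.9 kcal/mol at B3LYP-D3(BJ)/def2-SVP in the gas phase, in electronic energy, above the complex of the two partners. Computed beside it is a barrier of 25.6 kcal/mol at ωB97M-V/def2-TZVP//B3LYP-D3(BJ)/def2-SVP in the gas phase, in electronic energy, above the complex of the two partners.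

How does C6-B8 stand against the other two bonds at the transition state? At the transition state, C4-Cl5 is less advanced than C6-B8, and at the transition state, C6-B8 is further along than B8-Cl5. And is the transition state early, central or late? At the transition state the three forming and breaking bonds stand, on average, at 41% of their change in bond order; under 40% counts as early and over 60% as late, so it is central; the per cent of the stretch measures something else, the place on the way.

The path runs in one stage. Do the bonds change together or one after the other? Along the path C4-Cl5 and B8-Cl5 change together. Bond by bond, C6-B8 reaches half of its change at 35% of the stretch of the path in which the bonds change; C4-Cl5 reaches half of its change at 52% of that stretch; B8-Cl5 reaches half of its change at 54% of that stretch.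

Then the atom to look at is Cl5, with its bonds to C4 and B8. Once 99% of the stretch of the path in which the bonds change lies behind, the electronic energy at B3LYP-D3(BJ)/def2-SVP in the gas phase has come to 2.6 kcal/mol below the complex of the two partners; C6-B8 measures 1.58 Å (bond order 0.92), C4-Cl5 measures 1.78 Å (1.00), B8-Cl5 measures 2.61 Å (0.15). The path goes on beyond the point at 99% of that stretch: the energy there is still 6.8 kcal/mol above the minimum at the product end of the path. The calculation gives a reaction energy of -9.4 kcal/mol at B3LYP-D3(BJ)/def2-SVP in the gas phase, in electronic energy, between the minima at the two ends of the path.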